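How high is the barrier of this step, and how far does the number differ from one level of theory to the next?

Let us begin with the bonds that have to change in `c1cc([N+:4]([BH3-:1])=[CH2:8])co1>>c1cc([N:4]([BH2:1])[CH3:8])co1`: H1-C8 forms and B1-H1 breaks. Now read the left side. N4 carries a formal positive charge and B1 a formal negative one. N4 is bonded to B1, to C8 and to a carbon of a ring of five atoms that holds one oxygen. C8 is a methylene end, joined to N4 by a double bond. B1 holds three hydrogens, and H1 is one of them. On the right side both formal charges are gone, B1 holds two hydrogens and C8 holds three. C8-N4 drops to a single bond. The ring is drawn alike on both sides.

The step drawn here, read from left to right, is a hydride shift from boron to carbon in the Lewis adduct of a borane and an imine. The step starts from the Lewis adduct of the borane and the imine, and the B-N bond stays; the saddle point and the path are computed here for that adduct alone, in the gas phase.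

The saddle point and the minima on both sides were optimised at B3LYP-D3(BJ)/def2-SVP, and every other level here is a single point on those geometries. That leaves some open questions. How high is the saddle point above the reactant at each level? What energy separates the reactant from the product? And how far does each barrier stand from the one at the level of the geometry?

What follows is electronic energy at B3LYP-D3(BJ)/def2-SVP in the gas phase, with each barrier counted from the reactant at its lowest located minimum, wherever nothing else is named. Take the level of the geometry to begin with: the calculation gives a 29.0 kcal/mol barrier above the reactant at its lowest located minimum, in electronic energy at B3LYP-D3(BJ)/def2-SVP in the gas phase. The single point with a different functional has a 28.2 kcal/mol barrier above the reactant at its lowest located minimum, in electronic energy at M06-2X/6-311+G(d,p)//B3LYP-D3(BJ)/def2-SVP in the gas phase. The next single point has a 27.8 kcal/mol barrier above the reactant at its lowest located minimum, in electronic energy at ωB97X-D/6-311+G(d,p)//B3LYP-D3(BJ)/def2-SVP in the gas phase. With another basis set for that last functional, the step has a 28.2 kcal/mol barrier above the reactant at its lowest located minimum, in electronic energy at ωB97X-D/def2-TZVP//B3LYP-D3(BJ)/def2-SVP in the gas phase.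

Now the far end of the path, level by level. The computed step has a reaction energy that comes to -32.2 kcal/mol between the reactant and the product, each at its lowest located minimum, in electronic energy at B3LYP-D3(BJ)/def2-SVP in the gas phase. The next level in the same order has a reaction energy that comes to -34.5 kcal/mol between the reactant and the product, each at its lowest located minimum, in electronic energy at M06-2X/6-311+G(d,p)//B3LYP-D3(BJ)/def2-SVP in the gas phase. After it comes a reaction energy that comes to -34.3 kcal/mol between the reactant and the product, each at its lowest located minimum, in electronic energy at ωB97X-D/6-311+G(d,p)//B3LYP-D3(BJ)/def2-SVP in the gas phase. The last level has a reaction energy that comes to -33.3 kcal/mol between the reactant and the product, each at its lowest located minimum, in electronic energy at ωB97X-D/def2-TZVP//B3LYP-D3(BJ)/def2-SVP in the gas phase.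

That leaves your second question, taken in the same order of levels. Here is the single point with the different functional: from B3LYP-D3(BJ)/def2-SVP to M06-2X/6-311+G(d,p)//B3LYP-D3(BJ)/def2-SVP the barrier, counted from the reactant at its lowest located minimum, moves by 0.8 kcal/mol: the two values count as about the same; both barriers are in electronic energy in the gas phase. For the next level, from B3LYP-D3(BJ)/def2-SVP to ωB97X-D/6-311+G(d,p)//B3LYP-D3(BJ)/def2-SVP the barrier, counted from the reactant at its lowest located minimum, falls by 1.2 kcal/mol; both barriers are in electronic energy in the gas phase. And for the last level, from B3LYP-D3(BJ)/def2-SVP to ωB97X-D/def2-TZVP//B3LYP-D3(BJ)/def2-SVP the barrier, counted from the reactant at its lowest located minimum, moves by 0.8 kcal/mol: the two values count as about the same; both barriers are in electronic energy in the gas phase.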